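`C[C:3](=[C:1]=O)[C@H:9](N)O`

A: Two bonds carry the step. C1-H9 forms and C9-H9 breaks. The reaction is `C[C:3](=[C:1]=O)[C@H:9](N)O>>C/[C:3]([CH:1]=O)=[C:9](\N)O`.

B: Where do these atoms sit in the reactant?

A: C1 is the ketene carbon, doubly bonded to oxygen and to C3. C3 bears a methyl group and is singly bonded to C9. C9 holds an amino group, a hydroxyl group and H9. In the product the former H9 stands on C1, which is now an aldehyde carbon.

B: And the carbon skeleton between them?

A: C9-C3 rises to a double bond. C3-C1 drops to a single bond. The reacting atoms C1, C3, C9 and H9 form a ring of four at the saddle point.

B: How long are the two bonds to H9 in that ring?

A: The calculation gives C1-H9 at 1.43 Å and C9-H9 at 1.54 Å at the transition state.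

B: Lengths alone do not tell me how far each bond has changed. What do you count with?

A: For that, the charges are IAO charges and the bond orders are of Wiberg's kind, in the IAO basis, at B3LYP-D3(BJ)/def2-SVP on the data set's geometries. On the new bond, C1-H9 has made 48% of its change in bond order at the transition state. On the old one, C9-H9 has made 59% of its change in bond order.

B: Does the skeleton show anything at that point?

A: The calculation finds a bond order of 1.02 for C9-C3 and a bond order of 1.51 for C3-C1.

B: Is the hydrogen in the ring charged?

A: The calculation puts a charge of -0.02 e on H9, with a charge of 0.38 e on C9.

B: Which side does the saddle point look like, then?

A: By the calculation, the saddle point is central.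

B: Now the energies. What is the convention?

A: Here barriers are counted from the reactant as the data set optimised it on its own; unless something else is named they are given in electronic energy, in the gas phase, at B3LYP-D3/TZVP. The energies are the RGD1 data set's own, at B3LYP-D3/TZVP; the set assigned the saddle point to this reaction with a trained classifier and reports no path followed from it at a DFT level; bond orders and charges are ours, at B3LYP-D3(BJ)/def2-SVP on the data set's geometries.

B: How high is the climb?

A: The calculation gives a barrier of 40.2 kcal/mol in electronic energy at B3LYP-D3/TZVP in the gas phase (above the reactant as the data set optimised it on its own).

B: How do the two sides compare?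

A: The calculation gives a reaction energy of -13.5 kcal/mol in electronic energy at B3LYP-D3/TZVP in the gas phase (between the molecules of the two sides, each as the data set optimised it on its own).

B: And the way back?

A: For the back reaction the calculation gives a reverse barrier of 53.7 kcal/mol in electronic energy at B3LYP-D3/TZVP in the gas phase (above the product as the data set optimised it on its own).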